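`C1CO[B:9]([CH2:2][CH:1]=[CH2:6])O1.FC(F)C[CH:3]=[O:7]`

What happens to the atoms in this step, and how high is its barrier? Start with the groups at the reacting atoms: B9 of `C1CO[B:9]([CH2:2][CH:1]=[CH2:6])O1` carries an allyl chain and two ring oxygens, and the carbonyl carbon C3 of `FC(F)C[CH:3]=[O:7]` carries a hydrogen and a methylene group that leads on to a difluoromethyl group. The product as drawn is `FC(F)C[C@@H:3]([CH2:6][CH:1]=[CH2:2])[O:7][B:9]1OCCO1`. The step drawn here, read from left to right, is an allylboration of an aldehyde. In the allyl chain, C2 is the methylene carbon bonded to B9, C1 is the middle carbon, and C6 is the methylene end, joined to C1 by the double bond. B9 stands in a five-membered ring with two oxygen atoms and two methylene groups. The aldehyde has O7 double-bonded to C3. Two bonds form, C6-C3 and B9-O7, and one breaks, C2-B9. C6-C1 drops to a single bond, C1-C2 rises to a double bond, and O7-C3 drops to a single bond. At the saddle point the atoms B9, C2, C1, C6, C3 and O7 form a ring of six atoms, a boat. In the product, C3 bears a hydrogen, O7, C6 and the difluoroethyl chain; B9 bears O7 where it bore C2; and C2 is now the methylene end of the double bond. The two barriers told here count from the separated molecules; in this class two molecules meet at the saddle point; all at B3LYP-D3(BJ)/def2-SVP, geometries and harmonic frequencies too, as ideal gases at 298.15 K and 1 atm each. The Gibbs free energy of activation is the electronic barrier plus the changes in zero-point energy and thermal enthalpy, plus the entropy term, which is minus the temperature times the change in entropy. The electronic barrier of this step, 5.5 kcal/mol, becomes 23.3 kcal/mol in free energy: the correction amounts to +17.8 kcal/mol. +17.0 kcal/mol is the entropy term by itself: where two molecules moved and turned freely, one unit does so at the saddle point, and the rest has become vibration. 56 steps counted for the class: a median correction of +17.2 kcal/mol, four in five between +16.3 kcal/mol and +18.2 kcal/mol; this step's correction lies inside that range. On a further step of the class add 17.2 kcal/mol to the electronic barrier and keep a margin of 1.0 kcal/mol: that held in at least four of five counted steps. Here: 5.5 kcal/mol plus 17.2 kcal/mol makes 22.7 kcal/mol, against 23.3 kcal/mol computed: 0.6 kcal/mol apart, inside the margin.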